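Reading the scheme, `C[c:6]1[n:4][cH:10][cH:1][n:2][n:9]1.CN(C)C(=O)[CH:7]=[CH2:5]>>CN(C)C(=O)[C@@H:7]1[C@@H:1]2[CH:10]=[N:4][C@@:6](C)([N:9]=[N:2]2)[CH2:5]1`, I start with the groups. The partner on the left is a six-membered ring with three nitrogens, N2, N9 and N4, and three carbons, C6, C1 and C10. C6 carries a methyl group and stands between N9 and N4. C1 and C10 each carry one hydrogen; C1 has N2 on one side and C10 on the other, and C10 is bonded to N4. N2 and N9 sit side by side. The partner on the right is an alkene: C7 carries the dimethylamide group, bonded through its carbonyl carbon, and C5 is a methylene end with only hydrogens on it.

Now the product. C6 has gained C5 as a neighbour and C1 has gained C7, so C6-C5 and C1-C7 are the two new bonds. The ring carbon with the methyl group ends up on the methylene end, and the ring carbon with the hydrogen ends up on the alkene carbon that holds the dimethylamide group. No bond breaks and nothing leaves: every atom of both partners is still there, N2 and N9 included.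

C6 and C1 lie across the ring from each other, with N9 and N2 on one path between them and N4 and C10 on the other. The alkene carbons make a third path, so the product is a bridged bicycle with C6 and C1 as bridgeheads and two atoms in each bridge. C6 now holds the methyl group, N4, N9 and C5. C1 holds its hydrogen, N2, C10 and C7. The dimethylamide group stays on C7, right next to the bridgehead C1. Each bridge from the old ring keeps one double bond, between N9 and N2 and between N4 and C10.

How high is the barrier to this step?

Energies are electronic, at B3LYP-D3(BJ)/def2-SVP; the barrier is counted from the complex of the two partners; each number in a solvent rests on single points at the gas-phase geometries and is set against the gas phase; 0.5 kcal/mol or less counts as about the same. For this step the calculation finds a barrier of 23.7 kcal/mol in the gas phase. In the conductor-like model acetonitrile lowers the barrier by 1.7 kcal/mol and toluene lowers it by 0.9 kcal/mol. In SMD acetonitrile lowers the barrier by 1.3 kcal/mol and toluene raises it by 0.1 kcal/mol: the second counts as about the same as in the gas phase. For toluene SMD leaves the barrier 1.0 kcal/mol above the conductor-like model's, the larger of the two gaps between the models. By charge is meant the IAO charge. The labelled atoms are the ring atoms C1, N2, N9, C6, N4 and C10 and the alkene carbons C5 and C7; at them C6-C5 and C1-C7 form, N9-N2 and N4-C10 rise to double bonds, and C6-N9, N2-C1, C6-N4, C10-C1 and C5-C7 drop to single bonds. The labelled atoms bear 0.11 e less charge, whatever its sign, at the transition state than at the reactant end of the path. In every 100 steps computed alike whose labelled atoms bear over 0.10 e less charge, signs aside, at the transition state, acetonitrile in the conductor-like model lowers the barrier in 31, raises it in 34 and leaves it about the same in 35: this step belongs to the 31 with the lower barrier; in SMD acetonitrile lowers this step's barrier.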